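The step as drawn is `COC(OC)[C@:2]12[CH:11]=[CH:6][C@H:9]([CH:8]=[CH:1]1)[CH2:3][CH2:5]2>>COC(OC)[c:2]1[cH:11][cH:6][cH:9][cH:8][cH:1]1.[CH2:3]=[CH2:5]`.

As drawn, from left to right, this step is a retro-Diels-Alder loss of an alkene from a bicyclooctadiene to an arene.

Which groups sit at the reacting atoms? C2 is a bridgehead carbon and bears a dimethoxymethyl group: one carbon with a hydrogen and two methoxy groups. C9, the other bridgehead, bears a hydrogen. No bond of the dimethoxymethyl group changes in this step.

What links the two bridgeheads? Three bridges of two carbons each. C11 and C6 make up one of them, joined by a double bond, with C11 on C2 and C6 on C9. C1 and C8 make up the second, again joined by a double bond, with C1 on C2 and C8 on C9. C5 and C3 make up the third, a saturated bridge of two methylene carbons, with C5 on C2 and C3 on C9. Any two bridges close a six-membered ring with the bridgeheads, so the reactant holds three such rings.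

Which bonds break? Two, the links that tie the saturated bridge to the bridgeheads: C2-C5, which ends at the carbon with the dimethoxymethyl group, and C9-C3, which ends at the carbon with the hydrogen.

What becomes of the remaining bonds? C3-C5 rises to a double bond, and the two methylene carbons leave as ethylene. C2-C11, C2-C1, C6-C9 and C9-C8 gain double-bond character, while C11-C6 and C8-C1 give up part of theirs. The ring through both alkene bridges is now a benzene ring, with the dimethoxymethyl group on C2 as its one substituent.

Both barriers count from the reactant at its lowest located minimum, at B3LYP-D3(BJ)/def2-SVP in the gas phase, with geometries and harmonic frequencies of that level; in this class one molecule passes through the saddle point. Zero-point energy is what a molecule's vibrations keep at absolute zero; a barrier takes in its change from starting point to saddle point. The barrier goes from 28.1 kcal/mol in electronic energy to 25.4 kcal/mol with zero-point energy: by -2.7 kcal/mol. Four in five of 113 counted reactions of the class show a correction from -3.0 kcal/mol to -2.5 kcal/mol, median -2.7 kcal/mol. Taking 2.7 kcal/mol off the electronic barrier of each of these reactions gave the one with zero-point energy to within 0.3 kcal/mol in at least four cases in five: the margin to keep. For this reaction the median correction gives 25.4 kcal/mol, the computed barrier 25.4 kcal/mol: a gap of 0.0 kcal/mol, inside the margin.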